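The reactant `C[C:5]([CH3:6])=[CH:1]/[C:4](C)=[N:9]/c1ccccc1F` carries two methyl groups on C5, and one of them is C6 with its hydrogen H6. C1 links C5 to C4, which bears another methyl group and the imine nitrogen N9, and N9 holds a fluorophenyl ring. As drawn, the step is `C[C:5]([CH3:6])=[CH:1]/[C:4](C)=[N:9]/c1ccccc1F>>C[C:5](=[CH2:6])/[CH:1]=[C:4](/C)[NH:9]c1ccccc1F`. H6-N9 forms and H6-C6 breaks. C6-C5 rises to a double bond, C1-C4 rises to a double bond, C5-C1 drops to a single bond and C4-N9 drops to a single bond. As drawn, from left to right, this step is a [1,5] sigmatropic shift of hydrogen from a methyl group, cis to the imine carbon and facing the lone pair of nitrogen, to the nitrogen of a 1-azadiene, giving a dienamine.

From these structures the forecaster reasoned that no intermediate could exist between the two ends of the path. The forecaster argued that H6 had only one place to leave and one place to go, so the path should have a single transition state and run in one stage. The forecaster expected a roughly thermoneutral step, which would put the transition state near the middle of the path. The forecaster pictured H6 between C6 and N9 at the saddle point, with H6-C6 stretching and H6-N9 forming in step. Neither bond change should lead the other. The forecaster reasoned that nitrogen as the receiving atom would keep the barrier toward the lower end of the range for such a cyclic shift.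

Here the level is B3LYP-D3(BJ)/def2-SVP in the gas phase, energies are told in electronic energy and a barrier is measured from the minimum at the reactant end of the path, save where something else is named. Bond orders are Wiberg bond orders in the IAO basis. Along H6-N9 and H6-C6, at 8% of the stretch of the path in which the bonds change, the electronic energy at B3LYP-D3(BJ)/def2-SVP in the gas phase is 11.0 kcal/mol above the minimum at the reactant end of the path, with H6-N9 at 1.88 Å (bond order 0.06), H6-C6 at 1.10 Å (0.87).

Where along the path does the transition state lie? The transition state is reached at 45% of the stretch of the path in which the bonds change. The blind forecast that the transition state would be central holds: the two forming and breaking bonds have made 53% of their change in bond order at the transition state, on average: by that measure (under 40% early, over 60% late) it is central; where it lies on the way, in per cent of the stretch, is another measure. How far has each of H6-C6 and H6-N9 come at that point? H6-C6 and H6-N9 are about equally far along at the transition state. As to the sequence of the two bonds, the blind forecast that the two bonds would change together along the path is left without a verdict here.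

For the height of the transition state, the calculation gives a barrier of 29.6 kcal/mol above the minimum at the reactant end of the path, in electronic energy at ωB97M-V/def2-TZVP//B3LYP-D3(BJ)/def2-SVP in the gas phase. The path's own figure is a barrier of 26.0 kcal/mol above the minimum at the reactant end of the path, in electronic energy at B3LYP-D3(BJ)/def2-SVP in the gas phase. The blind forecast of 33.0 kcal/mol for the barrier in electronic energy above the minimum at the reactant end of the path at B3LYP-D3(BJ)/def2-SVP in the gas phase turned out 7.0 kcal/mol too high.

Back to H6-N9 and H6-C6: at 96% of the stretch of the path in which the bonds change, the electronic energy at B3LYP-D3(BJ)/def2-SVP in the gas phase is 12.1 kcal/mol above the minimum at the reactant end of the path, with H6-N9 at 1.03 Å (bond order 0.81), H6-C6 at 1.90 Å (0.06). At 96% of that stretch the path is not yet at its end: the energy there lies 8.1 kcal/mol above the minimum at the product end of the path. The step has a reaction energy that comes to 4.0 kcal/mol between the minima at the two ends of the path, in electronic energy at B3LYP-D3(BJ)/def2-SVP in the gas phase. At this level the step is more uphill than the roughly thermoneutral one the forecaster expected. The blind forecast that the path would run in one stage holds: the path has a single stage.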